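`[c:4]1(-[n:3]2[c:10](c3c(cccn3)n[c:8]2[CH3:6])=[O:5])[c:7](C([F:1])(F)F)ccc[cH:2]1`

The part that moves is the N3-C4 bond, the single bond that holds a benzene ring on a fused bicyclic lactam. The whole molecule is this: `[c:4]1(-[n:3]2[c:10](c3c(cccn3)n[c:8]2[CH3:6])=[O:5])[c:7](C([F:1])(F)F)ccc[cH:2]1`. N3 sits in a six-membered ring that also carries C8 and the carbonyl carbon C10, and that ring shares an edge with a pyridine ring. C4 is a carbon of the benzene ring, flanked by C7 and C2. Every bond survives the motion, and the rings simply turn against each other about this axis. The step is the passage of two joined aromatic rings through a common plane. The answer follows that turn through three points on the path, and the drawing alone leaves their shapes open. The source of both geometries and energies is OrbMol v2, which is a neural network potential. What sits on the ring atoms beside the bond? Next to the axis, C8 bears a methyl group, C10 bears a carbonyl oxygen, C7 bears a trifluoromethyl group and C2 bears a hydrogen. Which atoms pass each other on the way through? Going through the plane brings C8 past C2 and C10 past C7. How far do the rings stand from the common plane at each point? At the transition state the twist about N3-C4 comes to 13°; it is about 90° in the first minimum and about 90° in the second minimum. The torsion C8-N3-C4-C7 is -167° at the saddle point. Does the bond that carries the turn respond? N3-C4 comes to 1.42 Å at the transition state, against 1.44 Å in the first minimum and 1.44 Å in the second minimum. The potential was built to copy ωB97M-V with def2-TZVPD. Which contacts mark the two sides of the passage? Where C8 passes C2, the nearest approach is H6···H2 at 2.20 Å. Where C10 passes C7, the nearest approach is O5···F1 at 2.57 Å. How does the benzene ring give way at C4? The angle N3-C4-C7 moves from 121° through 129° at the transition state to 121°. Finally, what energy does the whole passage demand? Gas-phase electronic energy is meant, counted from the starting form. The path from the first minimum to the transition state climbs a 32.4 kcal/mol barrier. A single initial conformer underlies the barrier. The end minus the start comes to 0.0 kcal/mol, and the two count as level. Only this passage was computed, not the one that brings C8 past C7.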